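Let us begin, colleagues, with what the forecaster could see: the structures and the bonds that change. It could see no number of the calculation. We write the step on the board as `s1c(Cl)c(cc1)COc1c(cc(cc1[C:9](=[CH2:7])n1ccnc1)Cl)Cl.[N:3]([CH2:4])(C)C>>[CH2:4]([N:3](C)C)[CH2:7][C:9](n1ccnc1)c1c(OCc2ccsc2Cl)c(Cl)cc(Cl)c1`.

The drawing shows an addition of a carbon radical to the methylene end of a vinyl arene.

Let us read the drawing together. C9 carries the imidazole ring through a ring nitrogen, and it also carries the aryl ring, which bears two chlorines and an ether oxygen. C7 is the methylene end of the double bond. In the radical, C4 is bonded to N3, and N3 bears two methyl groups. In the product C7-C4 is a new bond, C7-C9 becomes single, and C9 carries the unpaired electron as drawn.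

What did the forecaster make of this? The forecaster reasoned that the gain from turning a pi bond into a new single bond should make the step clearly exothermic. From that it expected an early transition state with a long forming bond. The forecaster thought the electronic part of the barrier would be small, because the radical would lose a little of its nitrogen donation on pyramidalising, while polar charge transfer to the alkene should help. The forecaster reasoned that the entropy lost in joining two molecules would dominate the free energy barrier, and that the soft low modes of the transition state would offset part of that loss. It concluded that adding the entropy term to the electronic term would give the barrier.

Now we turn to the calculation.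

The source of both geometries and energies is a neural network potential named OrbMol v2.

For all that comes next, values are gas-phase free energy (298 K, 1 atm, low modes treated after Grimme), measured from the isolated molecules.

How large is the barrier? The step comes out with a barrier of 15.2 kcal/mol. The blind forecast of 13.0 kcal/mol for the barrier turned out 2.2 kcal/mol too low. The barrier belongs to one initial conformer.

For the step as a whole, we write down a -11.4 kcal/mol reaction energy, between the separated, relaxed molecules of the two sides.

Next we put the three pictures side by side, beginning with the two alkene carbons. Here we have C7-C9 at 1.33 Å at the path's reactant end, C7-C9 at 1.36 Å at the saddle and C7-C9 at 1.49 Å in the path's last minimum. On the radical side, the board shows N3-C4 at 1.37 Å at the reactant end of the path, N3-C4 at 1.38 Å at the saddle point and N3-C4 at 1.45 Å at the product end of the path.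

Now the forming bond itself. The calculation places C7-C4 at 1.55 Å at the end of the path and C7-C4 at 2.33 Å in the transition state. The forecast of 2.38 Å for C7-C4 was 0.05 Å too long. The potential stands in for ωB97M-V/def2-TZVPD. To agree with DFT on steps of this kind, the energy of the separated reactants was raised by four tenths of a kcal/mol.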